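The bonds to be made in `C[N-:6][N+:5]#[C:4]C(F)(F)F.CO[C:8]#[CH:1]>>CO[c:8]1[c:4](C(F)(F)F)[n:5][n:6](C)[cH:1]1` are two, C4-C8 and N6-C1, and none has to be broken. The rest of the change lies in bond order. In the reactant `C[N-:6][N+:5]#[C:4]C(F)(F)F` a chain runs from N6, which carries a methyl group and the formal negative charge, through N5, which carries the formal positive charge, to C4, which is triply bonded to N5 and bears the trifluoromethyl group. In the reactant `[CH:1]#[C:8]OC` C8 carries a methoxy group and C1 a hydrogen, and the two are joined by a triple bond. The outer atoms of the chain, C4 and N6, are the ones that take up the two ends of that triple bond: C4 joins C8 and N6 joins C1. So the carbon with the trifluoromethyl group comes to stand beside the carbon with the methoxy group, and the hydrogen-bearing carbon stands beside the methylated nitrogen. The product `CO[c:8]1[cH:1][n:6](C)[n:5][c:4]1C(F)(F)F` is a ring of five atoms, closed in the sequence C8, C4, N5, N6, C1, and N5 is the one ring atom with no substituent. Both formal charges of the chain are gone in the product as drawn. C4-N5 and C8-C1, triple bonds on the left of the arrow, both go down in order and end as bonds of that ring; N5-N6 stands in the ring as well. At the saddle point the reacting atoms form a ring of five atoms, namely C4, N5, N6, C1 and C8. How high does this saddle point stand?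

Each number in a solvent rests on single points at the gas-phase geometries, in electronic energy at B3LYP-D3(BJ)/def2-SVP, and is set against the gas phase; the barrier is counted from the complex of the two partners; up to 0.5 kcal/mol counts as about the same. The calculation finds a barrier of 10.4 kcal/mol in the gas phase for the passage through this saddle point. The conductor-like model raises the barrier by 1.0 kcal/mol in acetonitrile and raises it by 0.6 kcal/mol in toluene. SMD raises the barrier by 1.2 kcal/mol in acetonitrile and raises it by 0.6 kcal/mol in toluene. For each solvent the two continuum models, the conductor-like one and SMD, give barriers within 0.5 kcal/mol of each other. By charge is meant the IAO charge. The labelled atoms are C4, N5 and N6 of the chain and C8 and C1 of the triple bond in the other reactant; at them C4-C8 and N6-C1 form, and C4-N5, C8-C1 and N5-N6 change in bond order. Signs aside, the labelled atoms bear 0.20 e less charge at the transition state than at the reactant end of the path. Take 100 steps computed alike whose labelled atoms bear over 0.10 e less charge, signs aside, at the transition state: acetonitrile in the conductor-like model lowers the barrier in 31 of them, leaves it about the same in 38 and raises it in 31; this step is among the 31 with the higher barrier; in SMD acetonitrile raises this step's barrier.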